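`C=C[N:3]=[N+:5]=[N-:8].C[C:4](C1CCCC1)=[CH2:1]`

Let us start with the ring of five reacting atoms at the saddle point, N3, N5, N8, C1 and C4, in which the bonds change, and read them off the reaction as drawn: `C=C[N:3]=[N+:5]=[N-:8].C[C:4](C1CCCC1)=[CH2:1]>>C=C[N:3]1[N:5]=[N:8][CH2:1][C@:4]1(C)C1CCCC1`.

As drawn, from left to right, this step is a 1,3-dipolar cycloaddition of an azide to an alkene.

N3 carries the vinyl group, N5 is the central nitrogen and N8 the terminal one. C1 is the methylene end of the alkene, and C4 bears the methyl group and the cyclopentyl ring. Two bonds form, N3-C4 and N8-C1. C4-C1 drops to a single bond, and N3-N5 drops to a single bond.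

We have one set of geometries on the board: the saddle point and the minima on both sides are optimised at B3LYP-D3(BJ)/def2-SVP, and every other level is a single point on those geometries. So we have two open questions. How high is the barrier at the geometry's own level? And what does going to each other level do to that number?

Before any energy, we fix our convention: unless something else is named, barriers are counted from the separated molecules and given in electronic energy, in the gas phase, at B3LYP-D3(BJ)/def2-SVP.

We take the levels one functional after another, and within a functional one basis set after another. Our opening case keeps the functional of the geometry and changes the basis set.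

With B3LYP-D3(BJ)/def2-SVP as the reference, B3LYP-D3(BJ)/6-31G(d)//B3LYP-D3(BJ)/def2-SVP gives a barrier, counted from the separated molecules, that is 1.5 kcal/mol lower, in electronic energy in the gas phase.

Now we change the functional and keep the basis set of the geometry.

With B3LYP-D3(BJ)/def2-SVP as the reference, PBE0-D3(BJ)/def2-SVP//B3LYP-D3(BJ)/def2-SVP moves the barrier, counted from the separated molecules, by no more than 0.4 kcal/mol, in electronic energy in the gas phase: the two values count as about the same.

We stay with that functional and change its basis set.

With B3LYP-D3(BJ)/def2-SVP as the reference, PBE0-D3(BJ)/def2-TZVP//B3LYP-D3(BJ)/def2-SVP gives a barrier, counted from the separated molecules, that is 3.8 kcal/mol higher, in electronic energy in the gas phase.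

Two further functionals remain, each with a basis set of its own.

With B3LYP-D3(BJ)/def2-SVP as the reference, ωB97X-D/6-311+G(d,p)//B3LYP-D3(BJ)/def2-SVP gives a barrier, counted from the separated molecules, that is 5.6 kcal/mol higher, in electronic energy in the gas phase.

With B3LYP-D3(BJ)/def2-SVP as the reference, M06-2X/def2-TZVP//B3LYP-D3(BJ)/def2-SVP gives a barrier, counted from the separated molecules, that is 9.7 kcal/mol higher, in electronic energy in the gas phase.

Now we write the barriers themselves on the board, in the same sequence of levels. The geometry's own level gives a barrier of 12.1 kcal/mol in electronic energy above the separated molecules at B3LYP-D3(BJ)/def2-SVP in the gas phase. Beside it we put a barrier of 10.6 kcal/mol in electronic energy above the separated molecules at B3LYP-D3(BJ)/6-31G(d)//B3LYP-D3(BJ)/def2-SVP in the gas phase. The next entry is a barrier of 12.5 kcal/mol in electronic energy above the separated molecules at PBE0-D3(BJ)/def2-SVP//B3LYP-D3(BJ)/def2-SVP in the gas phase. Then we have a barrier of 15.9 kcal/mol in electronic energy above the separated molecules at PBE0-D3(BJ)/def2-TZVP//B3LYP-D3(BJ)/def2-SVP in the gas phase. After that we note a barrier of 17.7 kcal/mol in electronic energy above the separated molecules at ωB97X-D/6-311+G(d,p)//B3LYP-D3(BJ)/def2-SVP in the gas phase. The column closes with a barrier of 21.8 kcal/mol in electronic energy above the separated molecules at M06-2X/def2-TZVP//B3LYP-D3(BJ)/def2-SVP in the gas phase.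

What of the two ends of the step? We open a second column, with the levels in the same sequence. It starts with a -29.4 kcal/mol reaction energy in electronic energy between the separate, relaxed molecules of the two sides at B3LYP-D3(BJ)/def2-SVP in the gas phase. Under it we write a -30.9 kcal/mol reaction energy in electronic energy between the separate, relaxed molecules of the two sides at B3LYP-D3(BJ)/6-31G(d)//B3LYP-D3(BJ)/def2-SVP in the gas phase. Then comes a -37.1 kcal/mol reaction energy in electronic energy between the separate, relaxed molecules of the two sides at PBE0-D3(BJ)/def2-SVP//B3LYP-D3(BJ)/def2-SVP in the gas phase. The calculation continues with a -31.7 kcal/mol reaction energy in electronic energy between the separate, relaxed molecules of the two sides at PBE0-D3(BJ)/def2-TZVP//B3LYP-D3(BJ)/def2-SVP in the gas phase. Next we enter a -33.5 kcal/mol reaction energy in electronic energy between the separate, relaxed molecules of the two sides at ωB97X-D/6-311+G(d,p)//B3LYP-D3(BJ)/def2-SVP in the gas phase. At the foot of the column stands a -28.8 kcal/mol reaction energy in electronic energy between the separate, relaxed molecules of the two sides at M06-2X/def2-TZVP//B3LYP-D3(BJ)/def2-SVP in the gas phase.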